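How high is the barrier of the step `Clc1ccc2[nH]c(=O)c(c(-c3ccccc3)c2c1)[C@H](C[CH:2]=[CH2:9])C(=O)O.c1c(ccc(c1)F)[C:4]#[N+:3][O-:6]>>c1c(ccc(c1)F)[C:4]1[CH2:9][C@H:2]([O:6][N:3]=1)C[C@H](C(=O)O)c1c([nH]c2c(c1-c1ccccc1)cc(Cl)cc2)=O`, and how long are C9-C4 and C2-O6 at its transition state?

The forecaster judged the nitrile oxide a reactive partner of high energy and the step strongly exothermic. It expected an early transition state with forming bonds that stay long. The forecaster expected carbon-carbon bond formation at the terminal carbon C9 to outrun the carbon-oxygen contact at C2, and it reasoned that this contact would stay longer, partly because of the geometry of the bent dipole. The forecaster thought the barrier should mostly reflect bending the linear dipole and beginning to pyramidalize the alkene carbons. It expected only a mild inductive influence on C2 from the carboxylic acid and the quinolinone. It expected the para-fluorophenyl group to change the electronics of the dipole little. The forecaster argued that the large aromatic substrate should offer dispersion and weak polar contacts to the approaching partner. It reasoned that these contacts should bring the barrier down somewhat. It reasoned that an electronic barrier would carry no entropy penalty.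

The drawing shows a cycloaddition of a nitrile oxide to a terminal alkene. In the reactants, C2 and C9 are the two alkene carbons of the allyl side chain, and C4, N3 and O6 form the nitrile oxide unit. In the product, C9-C4 and C2-O6 are new bonds that close a ring.

Both geometries and energies are those of OrbMol v2, which is a neural network potential. The potential mimics ωB97M-V with def2-TZVPD. A small network taught on similar steps at the potential's target DFT level corrected both geometries and energies. The scale is gas-phase electronic energy, from the separated molecules.

To the question of height, the answer is a barrier of 10.1 kcal/mol. The blind guess of 9.0 kcal/mol for the barrier was 1.1 kcal/mol too low. For the whole step, the calculation shows a reaction energy of -55.0 kcal/mol, between the separated, relaxed molecules of the two sides. One initial conformer underlies the barrier.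

The geometry is the second part of the answer, and the drawn product serves as its reference. That structure has C9-C4 measuring 1.50 Å at the product end and C2-O6 at 1.45 Å at the product end. GFN2-xTB supplied both the charges and the Wiberg bond orders. The two alkene carbons show a C9-C2 bond order of 1.71 at the saddle point. The nitrile oxide unit shows a C4-N3 bond order of 2.06 and an N3-O6 bond order of 1.39. Between the two partners, the substrate has given up electron density at the saddle point, and the fluorophenyl nitrile oxide has taken up electron density at the saddle point.

For the carbon-carbon contact, the computed structure shows a C9-C4 bond order of 0.24 at the saddle point and C9-C4 at 2.21 Å at the saddle point. The forecast of 2.25 Å for C9-C4 ended up 0.04 Å too long. For the carbon-oxygen contact, the same structure has a C2-O6 bond order of 0.17 and C2-O6 at 2.31 Å at the saddle. The forecast of 2.42 Å for C2-O6 turned out 0.11 Å too long.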